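`Cc1ccc(/[N:8]=[CH:9]/[CH:2]=[C:4](/C)[CH3:6])cc1`

The imine `CC(C)=C/C=N/c1ccc(C)cc1` carries a 4-methylphenyl ring on N8, and the imine `CC(C)=C/C=N/C1CC1` carries a cyclopropyl ring on that same atom. In both, N8 is double-bonded to C9, C9 is joined to C2, and C2 is double-bonded to C4, which bears two methyl groups. C6 is one of these methyl carbons. The step, drawn here for the first member, is `Cc1ccc(/[N:8]=[CH:9]/[CH:2]=[C:4](/C)[CH3:6])cc1>>Cc1ccc([NH:8]/[CH:9]=[CH:2]\[C:4](C)=[CH2:6])cc1`. H6 leaves C6 and arrives on N8: H6-C6 breaks and H6-N8 forms. Along the chain, C9-N8 drops to a single bond, C2-C9 rises to a double bond, C4-C2 drops to a single bond, and C6-C4 rises to a double bond. The varied group therefore stands directly on an atom that gains a bond.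

The forecaster reasoned that N8 would become somewhat cation-like as its lone pair engaged the migrating hydrogen. A cyclopropyl group was expected to act as a strong donor and to stabilise that character. The forecaster argued that the aryl ring would pull density from the nitrogen and make it a poorer acceptor. It judged the para methyl too mild a donor to undo this. The forecaster expected the cyclopropyl member to have the lower barrier, and it guessed a definite gap between the two.

The level is ωB97M-V/def2-TZVP//B3LYP-D3(BJ)/def2-SVP in the gas phase, the energies are given in electronic energy and a barrier is counted from the minimum at the reactant end of the path, unless something else is named. On the direction of the effect, the blind forecast that the cyclopropyl member would have the lower barrier does not hold: the barrier in electronic energy above the minimum at the reactant end of the path at ωB97M-V/def2-TZVP//B3LYP-D3(BJ)/def2-SVP in the gas phase for the 4-methylphenyl member, 29.0 kcal/mol, is lower than that for the cyclopropyl member, 30.2 kcal/mol. The blind forecast of 2.0 kcal/mol for the gap by which the cyclopropyl member would lie below the other, both barriers taken in electronic energy above the minimum at the reactant end of the path at ωB97M-V/def2-TZVP//B3LYP-D3(BJ)/def2-SVP in the gas phase, came out 3.2 kcal/mol too large. Across the pair, the barrier in electronic energy above the minimum at the reactant end of the path at ωB97M-V/def2-TZVP//B3LYP-D3(BJ)/def2-SVP in the gas phase of the 4-methylphenyl member lies 1.2 kcal/mol below that of the cyclopropyl member.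

Next come the two transition states. The charges are IAO charges and the bond orders are of Wiberg's kind, in the IAO basis, at B3LYP-D3(BJ)/def2-SVP. The atom to examine is N8, the bearer of the varied group. There, the charge on N8 at the transition state of the 4-methylphenyl member, -0.24 e, is more positive than that at the transition state of the cyclopropyl member, -0.27 e. For the two bonds to H6 and the atoms around them, the two members are about the same in the share of its change in bond order that H6-N8 has made, the share of its change in bond order that H6-C6 has made, the charge on H6 and the charge on C6, all at the transition state. Taking the bonds in turn, H6-C6 and H6-N8 are about equally far along at the transition state of the 4-methylphenyl member. Along the path, the transition state is central in both members.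

The products `[CH2:6]=[C:4](C)/[CH:2]=[CH:9]\[NH:8]c1ccc(C)cc1` and `[CH2:6]=[C:4](C)/[CH:2]=[CH:9]\[NH:8]C1CC1` carry the former H6 on N8, and C6 stands as a methylene end on C4. At this end of the path, the reaction energy in electronic energy between the minima at the two ends of the path at ωB97M-V/def2-TZVP//B3LYP-D3(BJ)/def2-SVP in the gas phase for the 4-methylphenyl member, 2.5 kcal/mol, is lower than that for the cyclopropyl member, 3.7 kcal/mol. For the method of the optimised structures, the calculation gives the 4-methylphenyl member a barrier for the 4-methylphenyl member of 25.3 kcal/mol in electronic energy above the minimum at the reactant end of the path at B3LYP-D3(BJ)/def2-SVP in the gas phase and the cyclopropyl member a barrier for the cyclopropyl member of 27.5 kcal/mol in electronic energy above the minimum at the reactant end of the path at B3LYP-D3(BJ)/def2-SVP in the gas phase.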